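Two neighbouring carbons are the reacting atoms in `c1ccc(O[CH2:6][C:1][Cl:4])cc1>>c1ccc(O/[CH:6]=[CH:1]/[Cl:4])cc1`: C1 carries the chlorine Cl4, and C6 carries the phenoxy group through its oxygen, the hydrogen H6 and a second hydrogen.

The step drawn here, read from left to right, is a 1,2-shift of hydrogen in a singlet carbene.

What is the molecule on the left? Its carbene centre is C1, which has two bonded partners, Cl4 and C6, and carries no hydrogen. C6 is a methylene carbon between C1 and the ether oxygen, and that oxygen is bonded to the phenyl ring.

What is the molecule on the right? It is an ether of phenol with a chlorinated vinyl group on the oxygen. C1 carries Cl4 and the former H6, C6 carries the oxygen and one hydrogen, and the chlorine and the oxygen are drawn trans across the carbon-carbon double bond.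

Which bonds change between the two sides? H6 passes from C6 to C1. The H6-C1 bond is new on the product side, and the H6-C6 bond is gone. C6-C1, a single bond on the left, rises to a double bond.

Electronic energies in the gas phase are used throughout; the two levels differ in how the energy is computed, not in the structures: the geometries are those of B3LYP-D3(BJ)/def2-SVP; reaction energies are differences between the reactant and the product, each at its lowest located minimum.

This step's reaction energy is -60.2 kcal/mol at B3LYP-D3(BJ)/def2-SVP and -59.1 kcal/mol at B3LYP-D3(BJ)/def2-TZVP, a shift of +1.1 kcal/mol.

For this class (117 counted steps), the shift has its median at +1.5 kcal/mol; +0.7 kcal/mol to +2.2 kcal/mol holds eight of ten; this step, one of those counted, lies inside that span.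

As to a further step of the class, the estimate of the reaction energy at B3LYP-D3(BJ)/def2-TZVP is the value at B3LYP-D3(BJ)/def2-SVP plus 1.5 kcal/mol, with a margin of 0.8 kcal/mol (how far that span reaches from its median); such a margin covers the move from one level to the other and says nothing of the error left at the second.

For this step the rule yields -60.2 kcal/mol plus 1.5 kcal/mol, that is -58.7 kcal/mol, where B3LYP-D3(BJ)/def2-TZVP gives -59.1 kcal/mol; the two values lie 0.4 kcal/mol apart, inside the margin.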